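The first side consists of two molecules with no bond between them. One is `[H]/[O+]=[C-]\C`, with labels `[H]/[O+:9]=[C-:6]\C`. Its carbon C6 carries a methyl group and a formal negative charge, and it is drawn with a double bond to the oxygen O9, which carries a hydrogen and a formal positive charge. As drawn, C6 has two neighbours only. The other molecule is `CC=C(O)O`, with labels `C[CH:3]=[C:1](O)O`. It is an alkene whose carbon C3 bears a methyl group and the hydrogen H3, while the second alkene carbon, C1, bears two hydroxyl groups. Which of several like atoms carries a label into the next step is our convention, no finding; otherwise an atom keeps its label throughout. From the first structure to the last, by the labels: C6-H3, C6-C3 and C1-O9 are there at the end and were not at the start; C3-H3 and C6-O9 were there at the start and are not at the end. Which of these changes falls in which step? How far has each bond come at its saddle point, and how high does each saddle point lie?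

The first step makes one molecule out of two. In step 1 C6-H3 and C6-C3 form and C3-H3 breaks. Three of the four atoms whose bonds change form a ring at the saddle point; the bond to O9 lies outside it. The product is `CC(=C(O)O)C(C)O`, with labels `C[CH:6]([OH:9])[C:3](C)=[C:1](O)O`. In this drawing C6 has four single bonds: to its methyl group, to the former H3, to the hydroxyl oxygen O9 and to C3. The formal charges of the reactant are gone, and C6-O9 drops to a single bond. C3 has exchanged its hydrogen for a carbon substituent. It keeps its methyl group and its double bond to C1, and C1 keeps its two hydroxyl groups. What does this step cost in energy?

All energies here are electronic energies, without zero-point or thermal corrections, at B3LYP-D3/TZVP in the gas phase; a barrier counts from the side before its step, each molecule optimised on its own. A trained classifier tied each saddle point to its reaction in the RGD1 data set, which reports no path followed from any of them at a DFT level; the energies, at B3LYP-D3/TZVP, are the set's own; bond orders and charges are ours, at B3LYP-D3(BJ)/def2-SVP on its geometries. The data set lists step 2 in the opposite direction: there the side told here as the reactant is listed as the product, and the barrier told here is counted from the data set's own energies of the saddle point and of that side. The calculation finds a barrier of 21.9 kcal/mol for step 1. Between the two sides stands a reaction energy of -67.7 kcal/mol for step 1. The way back meets a reverse barrier of 89.6 kcal/mol for step 1. How far has each of the three ring bonds come at the saddle point, and what has become of the carbon-oxygen bond beside the ring? The charges are IAO charges and the bond orders are of Wiberg's kind, in the IAO basis, at B3LYP-D3(BJ)/def2-SVP on the data set's geometries. The optimised geometry has C6-H3 at 1.21 Å and C6-C3 at 2.30 Å and C3-H3 at 1.41 Å at the saddle point of step 1. The two forming bonds appear as C6-H3 with a bond order of 0.61 and C6-C3 with a bond order of 0.47. The breaking bond appears as C3-H3 with a bond order of 0.31, and the bond outside the ring as C6-O9 with a bond order of 1.24.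

The second step is a rearrangement within this one molecule. In its reactant O9 sits on C6, C6 is singly bonded to C3, and C3 is doubly bonded to C1. These are four atoms in a row, with a hydroxyl oxygen at one terminus and the carbon that bears two hydroxyl groups at the other. In step 2 C1-O9 forms and C6-O9 breaks. At the saddle point the reacting atoms C6, C3, C1 and O9 form a ring of four atoms. The product is `C/C=C(\C)C(O)(O)O`, with labels `C/[CH:6]=[C:3](\C)[C:1](O)(O)[OH:9]`. Here C1 has four single bonds: three to hydroxyl oxygens, one of them O9, and one to C3. C6 keeps H3 and its methyl group and has three neighbours. The double bond has changed its place: C6-C3 rises to a double bond and C1-C3 drops to a single bond. The stereo marks of the drawing fix one arrangement about that double bond. Neither drawn molecule of this step contains a ring.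

The rearrangement meets a barrier of 53.9 kcal/mol for step 2. Between its two sides stands a reaction energy of -2.4 kcal/mol for step 2. The way back meets a reverse barrier of 56.2 kcal/mol for step 2. Where does the oxygen stand at the saddle point, and what do the two carbon-carbon bonds of the ring look like there? The optimised saddle point has C6-O9 at 2.26 Å and C1-O9 at 2.33 Å at the saddle point of step 2. In bond orders the breaking bond shows as C6-O9 with a bond order of 0.31 and the forming one as C1-O9 with a bond order of 0.22. The two carbon-carbon bonds of the ring show as C6-C3 with a bond order of 1.47 and C1-C3 with a bond order of 1.26.

No number here says that a molecule would take this road. Each step stands in the data set as an entry of its own, and we have laid them end to end: one entry's product is the next entry's reactant, and its energies in the two entries agree within 0.05 kcal/mol. With that said, the two barriers are set beside each other. The largest barrier, 53.9 kcal/mol, is step 2's, and no rise to a later saddle point is larger: judged by electronic energy, step 2 is the slowest step of this chain. The slowest step of this chain is not its highest point: step 2 has the largest barrier, and the highest point is the saddle point of step 1. The largest rise of this chain, 53.9 kcal/mol, runs from the product of step 1 to the saddle point of step 2. The remaining numbers place the points of the chain on one common scale of heights. The product of step 1 lies 67.7 kcal/mol below the starting molecules; step 2's barrier is 53.9 kcal/mol; so its saddle point lies 13.8 kcal/mol below the starting molecules. This chain ends 70.1 kcal/mol below the starting molecules. No point of this chain lies higher than the saddle point of step 1, 21.9 kcal/mol above the starting molecules.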